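`CC1=CCC[C@@H]2[C@@](C)(C[C@@H](C3=CC(=O)O[C@H]3O)[OH:4])[C@H](C)CC[C@@]12C.CN(C)c1cc[n+:9]([C:8](C)=O)cc1.CC(C)C(=O)[O-:7]`

At the transition state of this step, where does H4 stand between O4 and O7, and how long is C8-N9? The reaction as drawn is `CC1=CCC[C@@H]2[C@@](C)(C[C@@H](C3=CC(=O)O[C@H]3O)[OH:4])[C@H](C)CC[C@@]12C.CN(C)c1cc[n+:9]([C:8](C)=O)cc1.CC(C)C(=O)[O-:7]>>CC1=CCC[C@@H]2[C@@](C)(C[C@@H](C3=CC(=O)O[C@H]3O)[O:4][C:8](C)=O)[C@H](C)CC[C@@]12C.CC(C)C(=O)[OH:7].CN(C)c1cc[n:9]cc1`. The step is an acyl transfer from an acyl pyridinium ion to an alcohol, with a carboxylate taking the proton.

In the substrate, O4 is a hydroxyl oxygen bearing H4, on a carbon that also carries a methylene group and an unsaturated ring. That ring has five atoms, among them a ring oxygen, a carbonyl carbon and a carbon with a second hydroxyl group. C8 is the carbonyl carbon of the acetyl group and is bonded to N9, the positively charged ring nitrogen of the pyridinium ion, whose ring also carries a dimethylamino group. O7 is an oxygen of the isobutyrate, which bears the negative charge. Between the two sides, O4-C8 forms and H4-O7 forms, while C8-N9 breaks and O4-H4 breaks. On the product side, O4 belongs to an ester, O7 to the acid, and N9 is a neutral ring nitrogen.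

What are the distances on each side? The two bonds that must break appear as C8-N9 measuring 1.48 Å at the start of the path and O4-H4 measuring 1.00 Å at the path's start. The optimised transition state has 1.84 Å for O4-C8 and 1.19 Å for H4-O7 and 1.54 Å for C8-N9 and 1.23 Å for O4-H4. The two bonds that form appear as O4-C8 measuring 1.37 Å at the product end of the path and H4-O7 measuring 0.98 Å at the path's product end.

GFN2-xTB yielded the bond orders, of Wiberg's kind. How much bond does each pair carry at the transition state? The bonds that form carry O4-C8 with a bond order of 0.41 at the transition state and H4-O7 with a bond order of 0.45. The bonds that break carry C8-N9 with a bond order of 0.80 and O4-H4 with a bond order of 0.37.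

How high does the barrier lie, and where does the step finish? The measure is gas-phase electronic energy, from the minimum at the start of the path; in that minimum the molecules lie together as a single complex. Both geometries and energies were taken from OrbMol v2 (a neural network potential). The potential was trained to match ωB97M-V with def2-TZVPD. Electronic energies were corrected by a small network trained on similar steps at the potential's target DFT level. For this step the computation gives an 8.2 kcal/mol barrier. The balance of the step is an energy change of -7.3 kcal/mol between the path's two minima, the products staying together as one complex. One conformer and arrangement of the partners was followed, and a lower one may exist. The electronic energies hold no zero-point energy, and a hydrogen moves in this step. Not drawn is a hydrogen bond at all three points, from a hydroxyl hydrogen that stays on its atom to O7. The path ends with the pyridine off the carbon, and a shallow adduct in between cannot be ruled out at the reference level.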